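Look at the reaction on the board with me: `CC[C:1]#[N+:6][O-:8].C1CC1[C:3]#[CH:7]>>CC[c:1]1[n:6][o:8][c:3](C2CC2)[cH:7]1`. On the left you have `CC[C:1]#[N+:6][O-:8]`, with an ethyl group on C1, N6 bound to C1, and O8 bound to N6. In `[CH:7]#[C:3]C1CC1` the cyclopropyl ring sits on C3, and C7 at the other end of the triple bond carries a hydrogen. Now make the one change: `[CH:7]#[C:3]C(F)(F)F`, with a trifluoromethyl group on C3 in place of the ring. Nothing else differs between the two pairs of molecules.

Where does that put the change? Directly on a reacting atom. O8-C3 forms at the carbon that bears the group, and C1-C7 forms at its neighbour. Both drawn products hold a ring of five atoms: C1, N6, O8, C3 and C7.

What would you expect from the structures alone? In the forecaster's view the alkyne's empty orbital should take electrons from the filled orbital of the dipole. It reasoned that a trifluoromethyl group would pull electron density out of the triple bond and make the alkyne a better acceptor. The cyclopropyl group was thought to be a mild donor that would do little for the empty orbital. The forecaster concluded that the acceptor effect would decide the matter. The forecaster expected the trifluoromethyl member to have the lower barrier, and it guessed the size of the gap as well.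

The level is ωB97M-V/def2-TZVP//B3LYP-D3(BJ)/def2-SVP in the gas phase, the energies are given in electronic energy and a barrier is counted from the separated molecules, unless something else is named. The blind forecast that the trifluoromethyl member would have the lower barrier holds: the barrier in electronic energy above the separated molecules at ωB97M-V/def2-TZVP//B3LYP-D3(BJ)/def2-SVP in the gas phase for the trifluoromethyl member, 12.4 kcal/mol, is lower than that for the cyclopropyl member, 14.9 kcal/mol. As to the size of the gap, the blind forecast of 2.5 kcal/mol for the gap by which the trifluoromethyl member would lie below the other, both barriers taken in electronic energy above the separated molecules at ωB97M-V/def2-TZVP//B3LYP-D3(BJ)/def2-SVP in the gas phase, came out exactly right, which counts as a hit.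

So what does the swap on C3 do to the barrier? In the calculation, the barrier in electronic energy above the separated molecules at ωB97M-V/def2-TZVP//B3LYP-D3(BJ)/def2-SVP in the gas phase of the cyclopropyl member lies 2.5 kcal/mol above that of the trifluoromethyl member.

Now to the two transition states, one member beside the other. Bond orders are Wiberg bond orders in the IAO basis, at B3LYP-D3(BJ)/def2-SVP. The group sits on C3. The bond to ask about is O8-C3, and then C1-C7. How far has each of them come? The two members are about the same in the mean share of their change in bond order that the two forming bonds have made, the share of its change in bond order that C1-C7 has made and the share of its change in bond order that O8-C3 has made, all at the transition state.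

What about how evenly the two bonds change? The synchronicity at the transition state of the trifluoromethyl member, 0.87, is larger than that at the transition state of the cyclopropyl member, 0.80. And where on the path does the saddle point lie? The transition state is early in both members.

Where does each step end, once the ring has closed? The reaction energy in electronic energy between the separate, relaxed molecules of the two sides at ωB97M-V/def2-TZVP//B3LYP-D3(BJ)/def2-SVP in the gas phase for the trifluoromethyl member, -86.5 kcal/mol, and that for the cyclopropyl member, -85.8 kcal/mol, are about the same.

And at the level used for the geometry? The barrier in electronic energy above the separated molecules at B3LYP-D3(BJ)/def2-SVP in the gas phase for the cyclopropyl member, 10.6 kcal/mol, is higher than that for the trifluoromethyl member, 8.5 kcal/mol.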